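For the step `c1ccccc1C/[N+](=C/c1[c:4]([Cl:1])nc2c(c1)cccc2)[O-].c1[n-:5]ccc1>>C(=[N+](/[O-])Cc1ccccc1)/c1cc2ccccc2n[c:4]1-[n:5]1cccc1.[Cl-:1]`, how high is the barrier, and how long are the two changing bonds at the saddle point?

The forecaster thought that C4 should be open to attack because the ring nitrogen next to it could take up negative charge and the neighbouring nitrone group would withdraw electron density. It reasoned that chloride should leave much more readily than pyrrolide because its conjugate acid would be far stronger. Any addition intermediate should therefore be shallow or absent, and it should fall forward to the products. The forecaster pictured a single transition state with strong addition character.

The forecaster assumed that pyrrolide would be a moderate nucleophile because its charge would be delocalised. Its attack would have to pay for disturbing the aromatic ring. Ion-dipole attraction and contacts with the nitrone and benzylic hydrogens should stabilise the reactants, and these contacts would have to be partly given up. From these costs the forecaster inferred a figure for the barrier.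

An addition-led transition state should have C4-N5 fairly advanced but long compared with a normal single bond. C4-Cl1 should be stretched beyond its usual length, and chloride should not yet be fully expelled.

The drawing shows an attack of an anion at a halogen-bearing aromatic carbon.

The scale is gas-phase electronic energy, from the complex of both partners.

The origin of both geometries and energies is the neural network potential OrbMol v2.

Turning to the energy, this step has a reaction energy of -34.1 kcal/mol, between the two end minima, where the products lie together as one complex. The climb comes out as a 15.3 kcal/mol barrier. The blind guess of 13.0 kcal/mol for the barrier turned out 2.3 kcal/mol too low. Only one starting conformer and arrangement of the partners was followed.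

Now the structure of the saddle point. The charges and the Wiberg bond orders are from GFN2-xTB. Between the partners, the pyrrolide has given up electron density at the transition state, and the substrate has taken up electron density at the saddle point. The two changing bonds carry a C4-N5 bond order of 0.38 at the transition state and a C4-Cl1 bond order of 0.88.

On the new bond, the optimised structures give C4-N5 of length 1.41 Å at the end of the path and C4-N5 at 2.03 Å at the saddle. The guess of 1.85 Å for C4-N5 came out 0.18 Å too short.

The bond to chlorine appears with C4-Cl1 measuring 1.74 Å at the reactant end and C4-Cl1 at 1.80 Å at the saddle point. The guess of 2.00 Å for C4-Cl1 lay 0.20 Å too long. The potential approximates ωB97M-V with def2-TZVPD. The energy of the saddle point was lowered by three tenths of a kcal/mol, to match DFT on steps of this kind.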